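`COC[C:7]1=[N:4][C@H:1](C)[CH2:6]1`

What becomes of the bonds C6-C1, C6-C7, N4-C1 and C7-N4 in `COC[C:7]1=[N:4][C@H:1](C)[CH2:6]1>>COC[C:7](/[N:4]=[CH:1]/C)=[CH2:6]`, and how high is the barrier of this step?

As drawn, from left to right, this step is a four-electron ring opening of a 1-azetine.

The reactant `COC[C:7]1=[N:4][C@H:1](C)[CH2:6]1` is a four-membered ring whose atoms run C7, N4, C1, C6 and back to C7. The ring holds one double bond, between C7 and N4, and its other three bonds are single: N4-C1, C1-C6 and C6-C7. C7 has no hydrogen. Outside the ring it carries a methoxymethyl chain, attached through the chain's methylene carbon, so the ether oxygen stands one carbon away from C7. N4 carries no substituent and is bonded only to its two ring neighbours. C1 carries a methyl group and one hydrogen, and it is the one stereocentre of the reactant. C6 is a ring methylene with two hydrogens, and it lies between C1 and C7.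

The step has one reactant and one product, and the two are isomers. No hydrogen moves, and no bond of the methoxymethyl chain or the methyl group changes. C6-C1 breaks, and the ring opens. C6-C7 rises to a double bond, N4-C1 rises to a double bond, and C7-N4 drops to a single bond. The product `[CH2:6]=[C:7](COC)/[N:4]=[CH:1]/C` is an open chain with a terminal methylene at C6. C1 now bears the methyl group, its hydrogen and a double bond to N4, and it is no longer a stereocentre.

Counted from the reactant at its lowest located minimum: electronic energies, gas phase, geometries from B3LYP-D3(BJ)/def2-SVP throughout.

From B3LYP/def2-SVP to B3LYP-D3(BJ)/def2-SVP this step's barrier goes from 31.6 kcal/mol to 31.6 kcal/mol: by 0.0 kcal/mol.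

For that change the class's median is -0.3 kcal/mol over 328 steps computed alike; eight of ten lie between -1.3 kcal/mol and +0.3 kcal/mol; this step lies inside that span.

The class's median move, -0.3 kcal/mol, is small: what counts on a next step of this class computed alike is the allowance: the barrier at B3LYP/def2-SVP with the median added came within 1.0 kcal/mol of the barrier at B3LYP-D3(BJ)/def2-SVP in eight of ten or more of these steps.

For this step too the sum came within the allowance: 31.3 kcal/mol, 0.3 kcal/mol from its barrier at B3LYP-D3(BJ)/def2-SVP.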